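What are the barrier and the reaction energy when carbon monoxide is inserted into the nitrogen-carbon bond of an enamine, as in `[C-:3]#[O+:5].C=[C:7](CO)[NH:4]C>>C=[C:7](CO)[C:3](=[O:5])[NH:4]C`? For the convention of the answer, the level is B3LYP-D3/TZVP in the gas phase and the energies are given in electronic energy, unless something else is named; a barrier is counted from the separate reactants, each as the data set optimised it on its own. The RGD1 data set gives the energies, at B3LYP-D3/TZVP; ours, on the set's geometries, are the bond orders and charges, at B3LYP-D3(BJ)/def2-SVP; the set assigned the saddle point to this reaction with a trained classifier, and it reports no path followed from it at a DFT level. Wanted are the barrier of the forward step and the reaction energy.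

The solution begins with the drawn structures. The reactants are `[C-:3]#[O+:5]`, whose carbon C3 carries a formal negative charge and whose oxygen O5 a formal positive one, and `C=[C:7](CO)[NH:4]C`. In the second molecule C7 is an alkene carbon that bears a hydroxymethyl group and the methylamino nitrogen N4. The product `C=[C:7](CO)[C:3](=[O:5])[NH:4]C` is a single molecule in which C3 stands between C7 and N4 as the carbon of an amide carbonyl group.

Which bonds change? Setting the two sides against each other gives these. C3-C7 forms. N4-C3 forms. N4-C7 breaks. The alkene, the hydroxymethyl group, the methyl group on nitrogen and the N-H bond are drawn alike on both sides.

What kind of transition state does this ask for? One atom, C3, bonds to both atoms of the bond that breaks, so the reacting atoms C3, N4 and C7 form a ring of three atoms.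

How closely are the three atoms held in that ring? The calculation gives lengths of 1.77 Å for C3-C7 and 1.58 Å for N4-C3 and 1.72 Å for N4-C7 at the transition state.

How do the three ring bonds stand in bond order at that geometry? For the meaning of these quantities, bond orders are Wiberg bond orders in the IAO basis and charges are IAO charges, at B3LYP-D3(BJ)/def2-SVP on the data set's geometries. The calculation gives a bond order of 0.58 for C3-C7 at the transition state, a bond order of 0.83 for N4-C3 and a bond order of 0.62 for N4-C7. What has become of the carbon-oxygen bond of the inserted molecule? For it the calculation finds a bond order of 1.89 for C3-O5.

Where between the two sides does the saddle point lie? By the calculation, on average the three forming and breaking bonds stand at 58% of their change in bond order, and the saddle point is central.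

How high is the barrier of this insertion? The calculation gives a barrier in electronic energy at B3LYP-D3/TZVP in the gas phase (above the separate reactants, each as the data set optimised it on its own) that comes to 77.1 kcal/mol.

What does the exchange of the nitrogen-carbon bond for an amide linkage and a new carbon-carbon bond come to in energy? The calculation gives a reaction energy of -23.3 kcal/mol in electronic energy at B3LYP-D3/TZVP in the gas phase (between the molecules of the two sides, each as the data set optimised it on its own).

What does the back reaction, the loss of carbon monoxide from the amide, have to surmount? The calculation gives a reverse barrier of 100.4 kcal/mol in electronic energy at B3LYP-D3/TZVP in the gas phase (above the product as the data set optimised it on its own).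

The answer: a barrier of 77.1 kcal/mol in electronic energy at B3LYP-D3/TZVP in the gas phase (above the separate reactants, each as the data set optimised it on its own); a reaction energy of -23.3 kcal/mol in electronic energy at B3LYP-D3/TZVP in the gas phase (between the molecules of the two sides, each as the data set optimised it on its own).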